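On seeing `C[C@@H:2]([OH:4])[CH2:6][CH:7]=O`, the forecaster thought of a fragmentation into three closed-shell molecules. As drawn, the products are `C[CH:2]=[O:4]`, `O=[C:7]=[CH2:6]` and `[H][H]`. H4-H7 forms, while C7-H7, C2-C6 and O4-H4 break. The six atoms H4, O4, C2, C6, C7 and H7 close a ring at the transition state.

How high should the barrier be? The forecaster reasoned that the extrusion of dihydrogen in a single cyclic event would be intrinsically costly. It reasoned that the two hydrogens sit at opposite ends of a chain and would have to be forced toward each other. The new bond between them was expected to give back stabilization only when almost complete. The forecaster argued that three separate products, one of them a cumulated ketene, would make the reaction strongly uphill. The methyl group on C2 and the aldehyde group at C7 were expected to help, but the forecaster judged that neither would make up for poor orbital overlap. It therefore expected a barrier above ordinary pericyclic values.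

Where on the path should the saddle point lie? The forecaster reasoned that an endothermic step in which bond making trails bond breaking would have a transition state resembling the products. The carbon-carbon bond and the formyl carbon-hydrogen bond were both expected to be strongly stretched there.

What does the geometry look like? The calculation starts from C7-H7 measuring 1.12 Å at the reactant end of the path and C2-C6 measuring 1.55 Å. At the saddle point it gives lengths of 0.93 Å for H4-H7 and 1.58 Å for C7-H7 and 2.28 Å for C2-C6 and 1.36 Å for O4-H4 at the transition state. The stationary point carries a single imaginary frequency of 1081i cm-1.

How far have the bonds changed? A convention is needed for this question: charges are IAO charges and bond orders are Wiberg bond orders in the IAO basis. By the calculation, the four forming and breaking bonds have made 63% of their change in bond order on average at the transition state, and at the transition state, C7-H7, C2-C6 and O4-H4 are about equally far along. For the bond between the two hydrogens, H4-H7 stands at 52% of its change in bond order at the transition state. The calculation also finds that the path runs in one stage.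

What does the climb cost? The convention for energies: unless something else is named, an energy here is an electronic energy at B3LYP-D3(BJ)/def2-SVP in the gas phase, and a barrier is counted from the minimum at the reactant end of the path. The calculation gives a 72.8 kcal/mol barrier in electronic energy above the minimum at the reactant end of the path at B3LYP-D3(BJ)/def2-SVP in the gas phase. Between the two ends it gives a reaction energy of 37.5 kcal/mol in electronic energy between the minima at the two ends of the path at B3LYP-D3(BJ)/def2-SVP in the gas phase. With other functionals, the same saddle point gives a barrier in electronic energy above the minimum at the reactant end of the path in the gas phase of 83.9 kcal/mol at M06-2X/def2-TZVP, 83.3 kcal/mol at ωB97M-V/def2-TZVP and 72.8 kcal/mol at B3LYP-D3(BJ)/def2-SVP.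

Now the guesses, one at a time. On the energy: the blind forecast of 78.0 kcal/mol for the barrier in electronic energy above the minimum at the reactant end of the path at B3LYP-D3(BJ)/def2-SVP in the gas phase came out 5.2 kcal/mol too high. On the formyl hydrogen's bond: the blind forecast of 1.55 Å for C7-H7 at the transition state came out 0.03 Å too short, which counts as a hit. On the carbon-carbon bond: the forecast of 2.15 Å for C2-C6 came out 0.13 Å too short, which counts as a hit. On the place of the saddle point: the blind forecast that the transition state would be late holds: the saddle point is late.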